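Which bonds have to be made and which broken in `C[C:3]#[N+:2][N-:8][C:9](c1ccoc1)=[O:5]>>C[c:3]1[n:2][n:8][c:9](-c2ccoc2)[o:5]1`?

The step drawn here, read from left to right, is a ring closure of an N-acyl nitrile imine to a 1,3,4-oxadiazole.

The one bond to make is C3-O5, and the drawing has no bond to break; the other changes are changes of multiplicity between atoms that are already bonded. Let us read the reactant along its open chain. A methyl group sits on C3, which is triply bonded to N2. N2 bears a formal positive charge, and its neighbour N8 bears a formal negative charge. N8 is bonded to C9, the carbon of a carbonyl group whose oxygen is O5. C9 also carries a furan ring, attached through a ring carbon two bonds from the furan oxygen. Now the other side. The product has no formal charges as drawn, and it holds a new five-membered ring of two nitrogens, one oxygen and two carbons. In a drawing with localised double bonds, C9-O5 drops to a single bond and N8-C9 rises to a double bond, while C3-N2, the triple bond of the reactant, is a double bond of the ring. O5 has two neighbours here, C3 and C9, and C3 has three, the methyl carbon, N2 and O5.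

A reaction energy is the difference between the reactant and the product, each at its lowest located minimum; the energies are electronic, in the gas phase; the geometries come from B3LYP-D3(BJ)/def2-SVP and stay the same at both levels. This step's reaction energy reads -31.6 kcal/mol at B3LYP-D3(BJ)/def2-SVP and -39.6 kcal/mol at ωB97M-V/def2-TZVP, a shift of -8.0 kcal/mol. In this class, with 134 steps counted, the median shift is -8.9 kcal/mol, with eight of ten between -9.7 kcal/mol and -8.1 kcal/mol; this step, one of those counted, lies over that span. With a further step of this class in hand, the estimate of the reaction energy at ωB97M-V/def2-TZVP is the value at B3LYP-D3(BJ)/def2-SVP less 8.9 kcal/mol, usually to within 0.8 kcal/mol, as far as that span reaches from the median; it is the shift's spread that the margin measures: how near either level comes to the true value is another matter. This step by the rule: -31.6 kcal/mol less 8.9 kcal/mol comes to -40.5 kcal/mol; the calculation at ωB97M-V/def2-TZVP has -39.6 kcal/mol, 0.9 kcal/mol away, outside the margin.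

How often such an estimate holds was counted on some computed cases of the class; for further cases it may hold less often.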